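Start with what the drawing gives you. The acetoxymethyl member is `C/[CH:8]=[CH:7]\[CH:9]=[CH2:2].CC(=O)OC[CH:5]=[O:4]>>CC(=O)OC[C@@H:5]1[C@@H:8](C)[CH:7]=[CH:9][CH2:2][O:4]1`, the diene `[CH2:2]=[CH:9]/[CH:7]=[CH:8]\C` meeting the aldehyde `CC(=O)OC[CH:5]=[O:4]`. C5 is the aldehyde carbon and O4 its oxygen. C8 is the diene end that carries the methyl group, and C2 is the bare methylene end. Two bonds form, C8-C5 and C2-O4, and they close a ring of six atoms with one oxygen in it. Along the way C5-O4 drops to a single bond, C8-C7 and C9-C2 drop to single bonds, and C7-C9 rises to a double bond.

The difluoromethyl member keeps the same diene and swaps the aldehyde for `[O:4]=[CH:5]C(F)F`. The one change is the group on C5, an atom that takes on a new bond. In the acetoxymethyl group a methylene stands between C5 and the ester oxygen. In the difluoromethyl group the carbon on C5 bears the two fluorines itself.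

The forecaster reasoned that the barrier would hang mainly on how electron-poor the carbonyl was. It reasoned that two fluorines so close to C5 would pull on the carbonyl much harder than a remote ester. The forecaster expected the difluoromethyl aldehyde to have the clearly lower barrier, with the margin trimmed somewhat by the dispersion contact of the larger group.

Unless the sentence names something else, read every energy as electronic energy at ωB97M-V/def2-TZVP on geometries from B3LYP-D3(BJ)/def2-SVP in the gas phase and every barrier as measured from the separated molecules. The blind forecast that the difluoromethyl member would have the lower barrier holds: the barrier in electronic energy above the separated molecules at ωB97M-V/def2-TZVP//B3LYP-D3(BJ)/def2-SVP in the gas phase for the difluoromethyl member, 23.0 kcal/mol, is lower than that for the acetoxymethyl member, 27.4 kcal/mol. On the size of the gap, the blind forecast of 2.5 kcal/mol for the gap by which the difluoromethyl member would lie below the other, both barriers taken in electronic energy above the separated molecules at ωB97M-V/def2-TZVP//B3LYP-D3(BJ)/def2-SVP in the gas phase, came out 1.9 kcal/mol too small, which counts as a hit. In the calculation, the barrier in electronic energy above the separated molecules at ωB97M-V/def2-TZVP//B3LYP-D3(BJ)/def2-SVP in the gas phase of the difluoromethyl member lies 4.4 kcal/mol below that of the acetoxymethyl member.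

Now look at each transition state. In the acetoxymethyl member the reacting atoms form a ring of six atoms, endo with acetoxymethyl as the reference group. In the difluoromethyl member they form a ring of six atoms, endo with difluoromethyl as the reference group. The natural place to begin is C5, where the group stands. How far has C8-C5 come in each member, and how far has C2-O4 come at the other end of the ring? The bond orders are of Wiberg's kind, in the IAO basis, at B3LYP-D3(BJ)/def2-SVP. The two members are about the same in the mean share of their change in bond order that the two forming bonds have made, the share of its change in bond order that C8-C5 has made, the share of its change in bond order that C2-O4 has made and the synchronicity, all at the transition state. As for the position along the path, the transition state is central in both members.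

That leaves the far end of the step, the products `CC(=O)OC[C@H]1OCC=C[C@@H]1C` and `C[C@@H]1C=CCO[C@H]1C(F)F`. For the energy of the whole step, the reaction energy in electronic energy between the separate, relaxed molecules of the two sides at ωB97M-V/def2-TZVP//B3LYP-D3(BJ)/def2-SVP in the gas phase for the acetoxymethyl member, -27.6 kcal/mol, is higher than that for the difluoromethyl member, -33.1 kcal/mol. The level that supplied the geometries has its own pair of barriers, and there the barrier in electronic energy above the separated molecules at B3LYP-D3(BJ)/def2-SVP in the gas phase for the acetoxymethyl member, 21.5 kcal/mol, is higher than that for the difluoromethyl member, 17.7 kcal/mol.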